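`CC(=O)OCc1ccc(-[c:3]2[n:2][n:9][n:7](C)[n:5]2)o1`

Which bonds change when this furan-bearing tetrazole comes apart?

Start with what stands on the reacting ring. C3, the ring carbon, carries a furan ring, joined through a furan carbon next to the furan oxygen. N7 carries a methyl group. The other carbon next to the furan oxygen bears a methylene group, and that methylene group is bonded to the oxygen of an acetate ester. The step as drawn is `CC(=O)OCc1ccc(-[c:3]2[n:2][n:9][n:7](C)[n:5]2)o1>>CC(=O)OCc1ccc([C:3]#[N+:5][N-:7]C)o1.[N:2]#[N:9]`. The step drawn here, read from left to right, is a loss of dinitrogen from a 2-substituted tetrazole to a nitrile imine.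

The reactant, `CC(=O)OCc1ccc(-[c:3]2[n:2][n:9][n:7](C)[n:5]2)o1`, has as its tetrazole a five-membered ring of one carbon and four nitrogens. Going round it, C3 is bonded to N2, N2 to N9, N9 to N7, N7 to N5, and N5 back to C3.

The product side holds two molecules. One is dinitrogen, `[N:2]#[N:9]`, made up of N2 and N9, with N9-N2 drawn as a triple bond. The other is `C[N-:7][N+:5]#[C:3]c1ccc(COC(C)=O)o1`, an open chain that runs from the furan through C3, N5 and N7 to the methyl group. In it, C3-N5 is drawn as a triple bond.

C3-N2 breaks and N7-N9 breaks, and the ring is open at those two places. No bond on the product side joins a pair of atoms that was unbonded in the reactant. The reactant is drawn with no formal charges. In the open chain, N5 carries a formal positive charge, and N7, bonded to N5 and to the methyl group, carries a formal negative charge.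

Reaction energies are differences between the separate, relaxed molecules of the two sides; the energies are electronic, in the gas phase; the geometries come from B3LYP-D3(BJ)/def2-SVP and stay the same at both levels. This step's reaction energy reads 20.7 kcal/mol at B3LYP/def2-SVP and 24.3 kcal/mol at B3LYP-D3(BJ)/def2-SVP; the shift is +3.6 kcal/mol. Within the class, over 274 counted steps, the shift has its median at +3.6 kcal/mol; +2.9 kcal/mol to +4.3 kcal/mol holds eight of ten; this step is among those counted and lies inside that span. With a further step of this class in hand, its reaction energy at B3LYP/def2-SVP plus 3.6 kcal/mol stands for the one at B3LYP-D3(BJ)/def2-SVP, usually to within 0.7 kcal/mol, that span's farthest reach from its median; it is the shift's spread that the margin measures: how near either level comes to the true value is another matter. Worked on this step, 20.7 kcal/mol plus 3.6 kcal/mol makes 24.3 kcal/mol: the value at B3LYP-D3(BJ)/def2-SVP, to the tenth.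

How often such an estimate holds was counted on some computed cases of the class; for further cases it may hold less often.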